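How far does a barrier respond when one ether oxygen moves a single carbon along a side chain? The reaction joins a diene to an aldehyde, and the ethoxy member is drawn as `C/[CH:5]=[CH:3]/[CH:7]=[CH:2]/C.CCOC[CH:1]=[O:9]>>CCOC[C@H:1]1[C@@H:5](C)[CH:3]=[CH:7][C@@H:2](C)[O:9]1`. The methoxymethyl member is drawn as `C/[CH:5]=[CH:3]/[CH:7]=[CH:2]/C.COCC[CH:1]=[O:9]>>COCC[C@H:1]1[C@@H:5](C)[CH:3]=[CH:7][C@@H:2](C)[O:9]1`.

What is changed, and where does it sit? The diene `C/C=C/C=C/C` is the same in the two reactions. The aldehyde is `CCOC[CH:1]=[O:9]` in the ethoxy member and `COCC[CH:1]=[O:9]` in the methoxymethyl member. In each, the carbonyl carbon C1 carries a methylene, and the varied group stands on that methylene: an ethoxy group in one member, a methoxymethyl group in the other. The methylene lies between the group and C1.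

Which bonds does the group stand near? As drawn, C5-C1 forms and C2-O9 forms, and a ring of six atoms closes through C1, C5, C3, C7, C2 and O9. C1-O9 drops to a single bond, C5-C3 drops to a single bond, C7-C2 drops to a single bond, and C3-C7 rises to a double bond. C1 is an atom of C5-C1, and O9, its neighbour, is an atom of C2-O9. Does a group beyond C1 touch the barrier? Does it touch either new bond?

How high is the barrier in each member? Energies are given in electronic energy at ωB97M-V/def2-TZVP//B3LYP-D3(BJ)/def2-SVP in the gas phase and a barrier is counted from the separated molecules, unless something else is named. From the methoxymethyl member to the ethoxy member the barrier in electronic energy above the separated molecules at ωB97M-V/def2-TZVP//B3LYP-D3(BJ)/def2-SVP in the gas phase goes down by 1.7 kcal/mol, from 24.7 kcal/mol to 23.0 kcal/mol.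

What do the two transition states look like? In the methoxymethyl member the reacting atoms form a ring of six atoms, endo in shape, and in the ethoxy member they form a ring of six atoms, endo in shape. Has C5-C1, the bond at the carbon that carries the chain, come as far in one member as in the other? And C2-O9, at the oxygen of the carbonyl group? How evenly do the two change? By bond order is meant the Wiberg bond order in the IAO basis, at B3LYP-D3(BJ)/def2-SVP. In the calculation, the two members are about the same in the mean share of their change in bond order that the two forming bonds have made, the share of its change in bond order that C5-C1 has made, the share of its change in bond order that C2-O9 has made and the synchronicity, all at the transition state. Along the path, the transition state is central in both members.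

Where does the step end? Each member arrives at its ring, and for the two products the reaction energy in electronic energy between the separate, relaxed molecules of the two sides at ωB97M-V/def2-TZVP//B3LYP-D3(BJ)/def2-SVP in the gas phase for the ethoxy member, -27.9 kcal/mol, is lower than that for the methoxymethyl member, -26.4 kcal/mol.

And the barrier at the geometry's own level? Here the barrier in electronic energy above the separated molecules at B3LYP-D3(BJ)/def2-SVP in the gas phase for the ethoxy member, 17.1 kcal/mol, is lower than that for the methoxymethyl member, 20.2 kcal/mol.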